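The forecaster had the structures, the bonds that change, the level, the medium and the question. It had no number from the calculation. I take the same seat. Here is the step, with labels on the reacting atoms: `[C@H]1([C@@H]([C@H](O[C@H]1n1c2c(c(n1)[C:9](C)=[CH2:8])c(N)ncn2)CO)O)O.[N:6](C)([CH2:3])C>>c12ncnc(c2c([C:9](C)[CH2:8][CH2:3][N:6](C)C)nn1[C@@H]1O[C@H](CO)[C@@H](O)[C@H]1O)N`. The drawing shows an addition of a carbon radical to the methylene carbon of a vinyl arene.

I read the drawing. The substrate has a methylene end, C8, doubly bonded to C9. C9 bears a methyl group and the fused ring system. The sugar is attached to a ring nitrogen. The dimethylaminomethyl radical has its unpaired electron on C3, and C3 is bonded to N6. In the product C8-C3 is a new bond. C8-C9 becomes single. The unpaired electron stands on C9.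

Now the forecast, one point at a time. The forecaster reasoned that C3 was strongly nucleophilic. It reasoned that the electron-poor ring system lowered the acceptor orbital of the alkene. Charge transfer from the radical to the alkene should help the transition state. The nitrogen lone pair should make C3 less reactive than a simple alkyl radical. The forecaster expected a clearly exothermic step, since a sigma bond would replace a pi bond and the product radical would be well delocalised. The forecaster inferred an early transition state with a long forming bond. Attraction between the two molecules should lower the barrier. Partial loss of the pi bond should cost energy.

I add nothing of my own. Now I need an energy. Counting starts at the isolated molecules, in gas-phase electronic energy. Both geometries and energies come from OrbMol v2, a neural network potential.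

How high is the barrier? The computation gives a barrier of 2.6 kcal/mol. The blind forecast of 4.5 kcal/mol for the barrier lies 1.9 kcal/mol over the calculated value. One starting conformer stands behind the barrier.

One more energy belongs to this step. Next comes a reaction energy that comes to -24.8 kcal/mol between the separate, relaxed molecules of both sides.

Then the geometry. I go bond by bond, and I commit to each before the next. The alkene bond comes up with C8-C9 measuring 1.33 Å at the reactant end, C8-C9 measuring 1.36 Å in the transition state and C8-C9 measuring 1.50 Å at the path's end. The bond to nitrogen is next. The optimised structures have N6-C3 of length 1.38 Å in the path's first minimum, N6-C3 measuring 1.37 Å at the saddle point and N6-C3 measuring 1.45 Å at the path's product end.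

The new bond remains. Two values belong to it: C8-C3 measuring 1.55 Å at the product end and C8-C3 measuring 2.32 Å at the saddle. The forecast of 2.34 Å for C8-C3 is 0.02 Å longer than the calculated value. The potential approximates ωB97M-V in def2-TZVPD. A shift fitted to DFT on related steps raised the energy of the separated reactants by four tenths of a kcal/mol.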